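The question is which bonds change in this step and how high its barrier is. The step as drawn is `C=C[C:4]#[N+:8][O-:5].C[C@H](Br)[CH:6]=[O:7]>>C=C[C:4]1=[N:8][O:5][C@H:6]([C@H](C)Br)[O:7]1`. As drawn, from left to right, this step is a 1,3-dipolar cycloaddition of a nitrile oxide to a carbonyl group. On the left, `C=C[C:4]#[N+:8][O-:5]` carries a vinyl group on C4; C4 is triply bonded to N8, which bears a formal positive charge and is joined to O5, which bears a formal negative charge. The partner `C[C@H](Br)[CH:6]=[O:7]` is an aldehyde: C6 carries one hydrogen, a double bond to O7 and a stereogenic carbon bearing a bromine and a methyl group. The reacting ends are C4 and O5 on one molecule, O7 and C6 on the other. Two bonds form: C4-O7 and O5-C6. C4-N8, drawn triple on the left, is drawn double on the right, and O7-C6 drops to a single bond. The new ring in `C=C[C:4]1=[N:8][O:5][C@H:6]([C@H](C)Br)[O:7]1` holds five atoms, and N8 and O5 carry no formal charge in it. C4 now bears O7 as well as its vinyl group, and C6 bears O5 and O7 and is drawn as a new stereocentre. The two barriers told here count from the separated molecules; in this class two molecules meet at the saddle point; all at B3LYP-D3(BJ)/def2-SVP in the gas phase, the geometries and harmonic frequencies too. To the electronic barrier is added the change in zero-point energy, the energy that a molecule's vibrations keep even at absolute zero. For this step the calculation gives 6.3 kcal/mol in electronic energy and 7.5 kcal/mol with zero-point energy: its correction is +1.2 kcal/mol. In the 69 steps counted for this class the median correction is +1.0 kcal/mol, four in five from +0.7 kcal/mol to +1.7 kcal/mol; this step's correction lies inside that range. On a further step of the class add 1.0 kcal/mol to the electronic barrier and keep a margin of 0.7 kcal/mol: that held in at least four of five counted steps. For this step the sum is 7.3 kcal/mol, the computed barrier 7.5 kcal/mol: a gap of 0.2 kcal/mol, inside the margin.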